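`c1ccc([C@H:6]([F:8])[CH2:7][SiH3:9])nc1>>[F:8][SiH3:9].c1ccc([CH:6]=[CH2:7])nc1`

`Fc1c(F)c(F)c([C@@H:6]([F:8])[CH2:7][SiH3:9])c(F)c1F>>Fc1c(F)c(F)c([CH:6]=[CH2:7])c(F)c1F.[F:8][SiH3:9]`

Each of the two reactions drawn here, read from left to right, is a four-centre beta-elimination of a 2-substituted ethylsilane.

The one change between the two structures is the ring on C6: the 2-pyridyl member carries a 2-pyridyl group there, and the pentafluorophenyl member carries a pentafluorophenyl group. Both rings are six-membered. In the 2-pyridyl member the ring holds one nitrogen, which stands next to the ring carbon bonded to C6. In the pentafluorophenyl member the ring is all carbon, and each of the five ring carbons not bonded to C6 bears a fluorine. The rest of the drawing is common to both molecules: C6 is a stereocentre carrying F8 and one hydrogen, and C7 is a methylene carbon between C6 and Si9, a silicon that carries three hydrogens. In both reactions the Si9-F8 bond forms, the Si9-C7 bond breaks, the C6-F8 bond breaks, and C7-C6 rises to a double bond. The changed group therefore sits directly on a reacting atom, C6, which loses its bond to F8, while the ring's own atoms belong to no bond that forms or breaks as drawn. Each reaction gives fluorosilane, with F8 bound to Si9. The second product is a vinyl compound that keeps the ring on C6: a vinyl group on the 2-pyridyl ring from the 2-pyridyl member, and pentafluorostyrene from the pentafluorophenyl member.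

The zero of both barriers is the reactant at its lowest located minimum; each structure is the one optimised in the gas phase, and the solvent model is laid on it by a single point; the kind of energy and the level stay the same throughout: electronic energy, at B3LYP-D3(BJ)/def2-SVP; two barriers that lie 1.0 kcal/mol or less apart count as too close to call.

In the gas phase, the 2-pyridyl member has a barrier of 34.8 kcal/mol and the pentafluorophenyl member one of 32.8 kcal/mol; the gap is 2.0 kcal/mol, and the lower barrier is the pentafluorophenyl member's.

In a conductor-like polarizable continuum model of toluene one finds a barrier of 32.4 kcal/mol for the 2-pyridyl member and of 31.4 kcal/mol for the pentafluorophenyl member: the two lie 1.0 kcal/mol apart, too close to call.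

With the change of medium the 2-pyridyl member's barrier moves by -2.4 kcal/mol and the pentafluorophenyl member's by -1.4 kcal/mol; taken as the pentafluorophenyl member's barrier less the 2-pyridyl member's, the gap is -2.0 kcal/mol in the gas phase and -1.0 kcal/mol in the conductor-like model of toluene, a move of 1.0 kcal/mol.

Over 174 counted pairs, made of 131 reactions of this class, the sizes of the moves have these medians: 1.5 kcal/mol for a barrier, 0.5 kcal/mol for a gap; for eight of ten gaps the move is 1.1 kcal/mol or less; of the 141 pairs whose gap is called in the gas phase, the order is kept in the conductor-like model of toluene by 131, turned round by none and too close to call for 10; the count holds this pair too.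

Where a further pair of the class comes in, take the gap in the gas phase as the estimate of the gap in the conductor-like model of toluene, usually to within 1.1 kcal/mol; a barrier by itself moves by 1.5 kcal/mol in the median, at least twice as far as a gap (0.5 kcal/mol); how true the continuum model is lies outside these numbers.

This pair's own move of the gap, 1.0 kcal/mol, lies within the 1.1 kcal/mol of eight in ten; and the order that is called in the gas phase cannot be called in the conductor-like model of toluene.

How often such an estimate holds was counted on some computed cases of the class; for further cases it may hold less often.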